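`CC[C:4]1=[CH:7][CH2:5][C:9](=O)[O:1][C@@H:6]1C`

Two bonds have to go: C5-C9 breaks and C6-O1 breaks. Nothing new gets joined here, since no pair of atoms that starts apart ends up bonded. The rest is bond order: C5-C7 rises to a double bond, C4-C6 rises to a double bond, O1-C9 rises to a double bond, and C7-C4 drops to a single bond.

Now the molecule itself, for when I come back to this. The reactant is `CCC1=CCC(=O)O[C@@H]1C`, a cyclic ester with one six-membered ring made of five carbons and one oxygen. With labels it is `CC[C:4]1=[CH:7][CH2:5][C:9](=O)[O:1][C@@H:6]1C`. Going round the ring: O1 is the ring oxygen, bonded to the carbonyl carbon C9 and to C6. C9 carries the exocyclic carbonyl oxygen and has C5 as its other neighbour. C5 is a methylene, joined to C7. C7 carries one hydrogen and is joined to C4, and C4 is joined to C6, which brings me back to O1.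

Groups next. The ethyl group sits on C4. C6 carries a methyl group and one hydrogen, and as drawn it is the stereocentre of the ring.

The products are `CC/[C:4]([CH:7]=[CH2:5])=[CH:6]\C` and `O=[C:9]=[O:1]`. C9, O1 and the carbonyl oxygen leave as carbon dioxide. The other four ring carbons stay connected as the diene chain, running C5, C7, C4, C6. C5 is the methylene end. The ethyl group stays on C4, an inner carbon of the chain, and the methyl group stays on C6, the other end. C6 ends up as a double-bond carbon with its one hydrogen, so the stereocentre of the reactant is gone. The double bond at C6 has the methyl group at one end and the ethyl and vinyl groups at the other.

This reaction's class has a card, which rests on 53 reactions of our own computing; each is, as drawn, a retro-hetero-Diels-Alder loss of carbon dioxide from a 3,6-dihydro-2-pyranone to a diene, and has a path that joins its two ends; all of them are computed here along the path that forms the new stereogenic double bond in the (E) form, and start from a 3,6-dihydro-2-pyranone with groups at position 6 and on the double bond. A barrier counts from the minimum at the reactant end of the path; all energies are electronic, at ωB97M-V/def2-TZVP//B3LYP-D3(BJ)/def2-SVP in the gas phase. On the card the middle eight tenths of the barriers run from 36.3 kcal/mol to 50.2 kcal/mol, around a median of 40.6 kcal/mol. As an estimate for a member left out, the median of the others has a mean absolute error of 4.9 kcal/mol; for 21% of the members it lies within two kcal/mol. Left out in its turn, this reaction is given 40.5 kcal/mol. Computed for this reaction itself, the barrier is 41.3 kcal/mol. This barrier lies inside the span in which eight of ten of the card's barriers lie. The estimate missed by 0.8 kcal/mol, too low; that is smaller than the card's mean error of 4.9 kcal/mol. At the saddle point, for C5-C9 eight of ten of the card's reactions have 1.69 Å to 1.81 Å, the card estimates 1.74 Å, and the calculation gives 1.75 Å; for C6-O1 eight of ten of the card's reactions have 2.20 Å to 2.26 Å, the card estimates 2.24 Å, and the calculation gives 2.22 Å. As judged by how far its bonds have changed, the saddle point is central.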